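How far does the barrier of this step differ from one level of theory to another?

Let us start with the structures. In `[CH2:3]=[S+:8][O-:4]` a methylene end, C3, is double-bonded to S8. S8 carries a formal plus charge and also bears O4, which carries a formal minus charge. In `CC(=O)[C:5]#[CH:9]` the triple bond runs between C5 and C9: C5 carries the acetyl group and C9 carries a hydrogen. Two bonds form, C3-C5 and O4-C9. C3-S8 drops to a single bond, and C5-C9 drops to a double bond. The product, `CC(=O)[C:5]1=[CH:9][O:4][S:8][CH2:3]1`, is a ring of five atoms, with the acetyl group still on C5. At the saddle point the reacting atoms form a ring of five atoms.

The saddle point and the minima on both sides were optimised at B3LYP-D3(BJ)/def2-SVP in the gas phase, the geometry's own level. Each other level is a single point on those structures. That leaves two open questions. How high is the barrier at each level? And by how much does each of those numbers differ from the one at the geometry's own level?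

One convention comes ahead of the numbers: unless something else is named, an energy here is an electronic energy at B3LYP-D3(BJ)/def2-SVP in the gas phase, and a barrier is counted from the separated molecules. The optimisation level itself gives a barrier in electronic energy above the separated molecules at B3LYP-D3(BJ)/def2-SVP in the gas phase that comes to 7.9 kcal/mol. The first single point keeps the basis set of that level and gives a barrier in electronic energy above the separated molecules at B3LYP/def2-SVP//B3LYP-D3(BJ)/def2-SVP in the gas phase that comes to 14.0 kcal/mol. Changing both functional and basis set, the second single point gives a barrier in electronic energy above the separated molecules at M06-2X/6-31G(d)//B3LYP-D3(BJ)/def2-SVP in the gas phase that comes to 11.0 kcal/mol. The third single point, again with a new functional and basis set, gives a barrier in electronic energy above the separated molecules at PBE0-D3(BJ)/def2-TZVP//B3LYP-D3(BJ)/def2-SVP in the gas phase that comes to 13.6 kcal/mol.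

Now the far side of the step, the product set against the two reactants. The optimisation level has a reaction energy of -74.1 kcal/mol in electronic energy between the separate, relaxed molecules of the two sides at B3LYP-D3(BJ)/def2-SVP in the gas phase. In the same order of levels, the first single point yields a reaction energy of -68.4 kcal/mol in electronic energy between the separate, relaxed molecules of the two sides at B3LYP/def2-SVP//B3LYP-D3(BJ)/def2-SVP in the gas phase. The second yields a reaction energy of -77.4 kcal/mol in electronic energy between the separate, relaxed molecules of the two sides at M06-2X/6-31G(d)//B3LYP-D3(BJ)/def2-SVP in the gas phase. The third yields a reaction energy of -64.0 kcal/mol in electronic energy between the separate, relaxed molecules of the two sides at PBE0-D3(BJ)/def2-TZVP//B3LYP-D3(BJ)/def2-SVP in the gas phase.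

Back to your question, then, with each barrier held against the one from the optimisation level. For the first single point, set against B3LYP-D3(BJ)/def2-SVP, B3LYP/def2-SVP//B3LYP-D3(BJ)/def2-SVP raises the barrier, counted from the separated molecules, by 6.1 kcal/mol, both in electronic energy in the gas phase. For the second, set against B3LYP-D3(BJ)/def2-SVP, M06-2X/6-31G(d)//B3LYP-D3(BJ)/def2-SVP raises the barrier, counted from the separated molecules, by 3.1 kcal/mol, both in electronic energy in the gas phase. And for the third, set against B3LYP-D3(BJ)/def2-SVP, PBE0-D3(BJ)/def2-TZVP//B3LYP-D3(BJ)/def2-SVP raises the barrier, counted from the separated molecules, by 5.7 kcal/mol, both in electronic energy in the gas phase. Outside that comparison, ωB97M-V/def2-TZVP, which benchmarks usually find more accurate, gives this step a barrier of 18.0 kcal/mol and a reaction energy of -59.6 kcal/mol on the same geometries.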